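In `c1c2c(/[CH:2]=[N:3]/c3ccc(cc3)F)coc2ccc1.O=[C:4]([OH:11])[C@H]1[N:7](CCC1)/[CH:6]=[CH:9]\C>>c1(coc2c1cccc2)[C@@H:2]([C@H:9](/[CH:6]=[N+:7]1\CCC[C@H]1[C:4](=O)[O-:11])C)[NH:3]c1ccc(cc1)F` two bonds have to be made, C2-C9 and N3-H11, and one has to be broken, H11-O11. The drawing shows an addition of a proline enamine to an imine. As drawn, C6-C9 becomes a single bond, N3-C2 drops to a single bond and N7-C6 rises to a double bond; the product carries a formal positive charge on N7 and a formal negative charge on O11.

What has to be known before anyone quotes a barrier for this step? Which kind of energy, and counted from what? A convention is needed: values are gas-phase electronic energy, counted from the separated molecules, save where noted. Both energies and geometries come from a neural network potential, OrbMol v2. The calculation gives the step a 3.4 kcal/mol barrier in electronic energy above the separate molecules. The path began from a single starting conformer.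

What does that number leave out? Bare electronic energy is one kind among several, and the next to ask about is free energy. The treatment of low modes after Grimme gives each vibration an entropy between that of a harmonic oscillator and that of a free rotor, closer to the rotor the softer the vibration, while zero-point energy and enthalpy stay harmonic. The barrier measured from the separate molecules rises by 17.6 kcal/mol when free energy (1 atm, 298 K, low modes treated after Grimme) takes the place of electronic energy. That leaves the step with a 21.0 kcal/mol barrier in free energy above the separated molecules.

Does the count have to begin with the molecules apart? The two partners can also be taken as one bound pair, and a sceptic must ask how far that moves the zero. From the two partners' complex the electronic barrier is 12.1 kcal/mol higher than from the isolated molecules. The step there shows a 15.5 kcal/mol barrier in electronic energy above the complex of both partners. The free-energy counterpart is a 17.9 kcal/mol barrier in free energy above the two partners' complex.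

One question remains: where does the step lead? This step shows a reaction energy of -2.0 kcal/mol in electronic energy between the two end minima (counted from the reactants' complex, not from the separate molecules). The potential aims to copy ωB97M-V with def2-TZVPD. To agree with DFT on like steps, the energy of the saddle point was lowered by three tenths of a kcal/mol. Zero-point energy is left out of the electronic energies, while a hydrogen moves in this step.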